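In the reactant `Fc1ccc([C:8]2=[C:7](C(F)(F)F)[CH2:9][N:5]=[N:2][CH2:6]2)cc1`, a six-membered ring holds four carbons and two nitrogens. C8 bears a para-fluorophenyl group and C7 bears a trifluoromethyl group, and these two ring carbons are joined by a double bond. Each of them has one ring methylene as its other ring neighbour: C6 stands beside C8, and C9 stands beside C7. The methylene carbons carry the nitrogens, C6 on N2 and C9 on N5, and N2 and N5 are joined by a double bond. Neither substituent stands on a carbon bonded to nitrogen. The two halves of the ring differ, so the two carbon-nitrogen bonds of the ring are different bonds as drawn: C9-N5 lies beside the carbon with the trifluoromethyl group, and C6-N2 lies beside the carbon with the aryl group.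

The step under discussion is `Fc1ccc([C:8]2=[C:7](C(F)(F)F)[CH2:9][N:5]=[N:2][CH2:6]2)cc1>>Fc1ccc([C:8]([C:7](C(F)(F)F)=[CH2:9])=[CH2:6])cc1.[N:5]#[N:2]`. Two bonds break, C9-N5 and C6-N2, and the ring opens as the nitrogen pair leaves as `[N:5]#[N:2]`. N2-N5, a double bond as drawn in the reactant, is the triple bond of that molecule. Among the carbons, C9-C7 rises to a double bond, C8-C6 rises to a double bond and C7-C8 drops to a single bond. The product `[CH2:6]=[C:8]([C:7](=[CH2:9])C(F)(F)F)c1ccc(F)cc1` is thus an open chain of C6, C8, C7 and C9 with methylene ends, and both substituents stand on its inner carbons. How high is the barrier to this loss of nitrogen?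

Each number in a solvent rests on single points at the gas-phase geometries, in electronic energy at B3LYP-D3(BJ)/def2-SVP, and is set against the gas phase; the barrier is counted from the minimum at the reactant end of the path; up to 0.5 kcal/mol counts as about the same. The calculation finds a barrier of 10.9 kcal/mol in the gas phase for this loss of nitrogen. The para-fluorophenyl group stays on C8 throughout the step. For acetonitrile, the conductor-like model raises the barrier by 1.8 kcal/mol; SMD raises it by 2.7 kcal/mol. The trifluoromethyl group stays on C7 throughout the step. For toluene, the conductor-like model raises the barrier by 1.0 kcal/mol; SMD raises it by 1.6 kcal/mol. Of the two solvents in the conductor-like model, acetonitrile gives the higher barrier, by 0.8 kcal/mol. By charge is meant the IAO charge. The labelled atoms are, as drawn, the ring carbons C6, C7, C8 and C9 and the ring nitrogens N2 and N5: C9-N5 and C6-N2 break, C9-C7 and C8-C6 rise to double bonds, N2-N5 ends as a triple bond, and C7-C8 drops to a single bond. Signs aside, the labelled atoms bear about as much charge at the transition state as at the reactant end of the path. Of every 100 steps computed alike whose labelled atoms bear about as much charge, signs aside, at the transition state, acetonitrile in the conductor-like model lowers the barrier in 46, leaves it about the same in 36 and raises it in 18: this step is one of the 18 with the higher barrier; in SMD acetonitrile raises this step's barrier.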